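Look first at what is drawn. Here are the two ketones, `N#Cc1ccc([C:8](=[O:7])C(F)(F)F)cc1` and `COc1cccc([C:8](=[O:7])C(F)(F)F)c1`, each meeting `[BH3-:6][NH3+:5]`. C8 is the carbonyl carbon, double-bonded to O7, and it carries a trifluoromethyl group and an aryl ring. In the partner, H6 sits on boron B6 and H5 on nitrogen N5. H6-C8 and H5-O7 form; H5-N5 and B6-H6 break.

What has been changed? Only the group on that ring. The 4-cyanophenyl member has a cyano group para to C8, and the 3-methoxyphenyl member has a methoxy group meta to C8. Both groups stand on the ring, away from every reacting atom.

What would you expect from the structures alone? The forecaster reasoned that delivery of hydrogen to C8 would dominate the transfer. The forecaster argued that a group pulling electron density from C8 should lower the barrier. The para cyano group was expected to do this through the ring. The forecaster thought the meta methoxy group would be nearly neutral. The forecaster expected the 4-cyanophenyl member to have the lower barrier, and it guessed a size for the gap between the two.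

The level is ωB97M-V/def2-TZVP//B3LYP-D3(BJ)/def2-SVP in the gas phase and the energies are given in electronic energy, unless something else is named; a barrier is counted from the separated molecules. On the direction of the effect, the blind forecast that the 4-cyanophenyl member would have the lower barrier holds: the barrier in electronic energy above the separated molecules at ωB97M-V/def2-TZVP//B3LYP-D3(BJ)/def2-SVP in the gas phase for the 4-cyanophenyl member, 0.7 kcal/mol, is lower than that for the 3-methoxyphenyl member, 2.9 kcal/mol. The blind forecast of 2.0 kcal/mol for the gap by which the 4-cyanophenyl member would lie below the other, both barriers taken in electronic energy above the separated molecules at ωB97M-V/def2-TZVP//B3LYP-D3(BJ)/def2-SVP in the gas phase, came out 0.2 kcal/mol too small, which counts as a hit.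

What does the change do to the barrier? In the calculation, the barrier in electronic energy above the separated molecules at ωB97M-V/def2-TZVP//B3LYP-D3(BJ)/def2-SVP in the gas phase of the 4-cyanophenyl member lies 2.2 kcal/mol below that of the 3-methoxyphenyl member.

Now go to the transition states. Bond orders are Wiberg bond orders in the IAO basis, at B3LYP-D3(BJ)/def2-SVP. The ring hangs on C8, but read all four distances, H6-C8 among them. You find lengths of 1.46 Å for H5-O7 and 1.43 Å for H6-C8 and 1.11 Å for H5-N5 and 1.35 Å for B6-H6 at the transition state of the 4-cyanophenyl member. Beside them you find lengths of 1.43 Å for H5-O7 and 1.42 Å for H6-C8 and 1.12 Å for H5-N5 and 1.36 Å for B6-H6 at the transition state of the 3-methoxyphenyl member. Put the two sets next to each other: the two members are about the same in the H6-C8 distance, the H5-N5 distance, the B6-H6 distance, the share of its change in bond order that H5-O7 has made, the share of its change in bond order that H6-C8 has made, the share of its change in bond order that H5-N5 has made and the share of its change in bond order that B6-H6 has made, all at the transition state. Keep your eye on H5-O7, the one distance of the four that this comparison leaves out.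

How far has each bond come? H6-C8 is further along than H5-N5 at the transition state of the 4-cyanophenyl member, and at the transition state of the 4-cyanophenyl member, H5-N5 is less advanced than B6-H6. H5-O7 and H5-N5 are about equally far along at the transition state of the 4-cyanophenyl member. Now the other ketone. At the transition state of the 3-methoxyphenyl member, H5-N5 is less advanced than H6-C8, and at the transition state of the 3-methoxyphenyl member, B6-H6 is further along than H5-N5. At the transition state of the 3-methoxyphenyl member, H5-O7 and H5-N5 are about equally far along. And where on the path do these saddle points stand? The transition state is early in both members.

Where does the step end? Each ketone becomes its alcohol and leaves `BN` behind. For the two sides of the step, the calculation has it that the reaction energy in electronic energy between the separate, relaxed molecules of the two sides at ωB97M-V/def2-TZVP//B3LYP-D3(BJ)/def2-SVP in the gas phase for the 4-cyanophenyl member, -28.6 kcal/mol, is lower than that for the 3-methoxyphenyl member, -26.6 kcal/mol.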